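`CCO[CH2:3][C:5](=O)[CH:7]=[N+:1]=[N-:6]`

What sits where, straight from the drawing: C3 is a methylene carbon carrying an ethoxy group through its oxygen, C5 is a carbonyl carbon, and C7 carries one hydrogen and the diazo unit, all in `CCO[CH2:3][C:5](=O)[CH:7]=[N+:1]=[N-:6]>>CCO[CH2:3][CH:7]=[C:5]=O.[N:1]#[N:6]`. As drawn, from left to right, this step is a Wolff rearrangement.

Notes on the reactant, `CCO[CH2:3][C:5](=O)[CH:7]=[N+:1]=[N-:6]`, a diazo ketone. Its reacting atoms make one unbranched line: C3 is bonded to C5, C5 to C7, C7 to N1, and N1 to N6. C5 has three neighbours: its carbonyl oxygen, C3 and C7. So the carbonyl group is flanked by the ethoxy-bearing methylene on one side and the diazo carbon on the other. N1 has a formal plus charge and N6 a formal minus charge, and the molecule is neutral overall. The ethyl group stands on the ethoxy oxygen, one atom beyond C3, and none of its bonds is on my list of changes. No ring appears in any drawn species.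

Now the products. `CCO[CH2:3][CH:7]=[C:5]=O` is a ketene: C5 has just two neighbours, with a double bond to its oxygen and a double bond to C7. C7 now carries C3 and its one hydrogen. The other product, `[N:1]#[N:6]`, is dinitrogen, built from N1 and N6, with a triple bond and no formal charges.

Bookkeeping for the step: one bond forms and two break. C3-C7 is the new bond. C3-C5 breaks, so the carbon chain is reconnected: C3 swaps its carbon partner from C5 to C7, taking its two hydrogens and the ethoxy group with it. C7-N1 breaks as well, and that is what releases the two nitrogens as a separate molecule. Two further bonds change order without forming or breaking. C5-C7 rises to a double bond. N1-N6 is drawn double in the reactant and triple in the product. The carbonyl oxygen stays on C5 throughout, and the hydrogen stays on C7. One species goes in and two come out.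

Counted from the minimum at the reactant end of the path, the energies are electronic, at B3LYP-D3(BJ)/def2-SVP in the gas phase; how far a bond has come is measured by the share made of its change in Wiberg bond order from end to end of the path. The step has a barrier of 42.5 kcal/mol and a reaction energy of -25.3 kcal/mol. At the saddle point C3-C7 measures 2.26 Å (bond order 0.16), C3-C5 measures 1.64 Å (bond order 0.73) and C7-N1 measures 2.05 Å (bond order 0.29). At the saddle point the three forming and breaking bonds have come 39% of their way on the mean; its class, 90 steps computed alike, has a median of 40%, with eight of ten from 39% to 41%: this step lies at the lower edge of that span. These steps split at their median reaction energy, -23.2 kcal/mol: the more downhill half has its saddle points at a median of 40%, the other half at 40%: in this class the two halves do not part clearly; this step is of the more downhill half. Three classes computed alike, in the order of their median reaction energies, each with that median and with the median of how far the bonds have come at its saddle points: 123 steps of the kind a 1,3-dipolar cycloaddition of an azomethine ylide to an alkyne: -67.2 kcal/mol, 21%; this step's own class, 90 steps: -23.2 kcal/mol, 40%; 32 steps of the kind a [2+2] cycloreversion of a cyclobutanone to a ketene and an alkene: +22.7 kcal/mol, 52%. For steps of this kind the more reliable ωB97M-V/def2-TZVP puts the reaction energy about 10 kcal/mol lower than B3LYP-D3(BJ)/def2-SVP does, which would make it about -35 kcal/mol for this step. ωB97M-V/def2-TZVP also gives this step a barrier of 36.1 kcal/mol. At ωB97M-V/def2-TZVP the median reaction energy for this step's class would be about -33 kcal/mol in place of -23.2 kcal/mol.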